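`O=[C:5]1[CH:1]=[C:7](c2ccccc2)[C@H:6]1C1CC1`

Notes to self, straight from the drawing. The four-membered ring of the reactant holds C5, C1, C7 and C6, and each of the four carries something different: C5 is the ketone carbon, with its oxygen outside the ring; C1 bears one hydrogen; C7 bears the phenyl group; C6 bears one hydrogen and the cyclopropyl group, and it is the one stereocentre. The step as drawn runs `O=[C:5]1[CH:1]=[C:7](c2ccccc2)[C@H:6]1C1CC1>>O=[C:5]=[CH:1]/[C:7](c1ccccc1)=[CH:6]\C1CC1`. As drawn, from left to right, this step is an electrocyclic ring opening of a cyclobutenone to a vinylketene.

Now the ring, atom by atom. C1 and C7 share the ring's double bond, and the phenyl group stands on that alkene at C7. C6 is the saturated ring carbon, held between C7 and the ketone carbon C5. The bond that breaks is C5-C6, the link between the ketone carbon and the carbon with the cyclopropyl group. C5-C1 rises to a double bond. C7-C6 rises to a double bond. C1-C7 drops to a single bond. The three-membered ring and the phenyl group come through intact, and the product is an isomer of the reactant.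

What is new in the product is an open chain with a ketene end: C5 now bears two double bonds, one to its oxygen and one to C1. C6 now bears a double bond to C7 and is no longer a stereocentre. That new alkene is drawn with the cyclopropyl group on the same side as C1, and the phenyl group on the other side.

Both barriers are electronic energies in the gas phase, counted from the reactant at its lowest located minimum, on geometries from B3LYP-D3(BJ)/def2-SVP. The barrier of this step: 28.3 kcal/mol at B3LYP/def2-SVP; 28.2 kcal/mol at B3LYP-D3(BJ)/def2-SVP; the move, -0.1 kcal/mol. Among the 578 steps of its class computed alike the median move is -0.5 kcal/mol; between -1.3 kcal/mol and +0.1 kcal/mol lie eight of ten: this step lies inside that span. A small median move, -0.5 kcal/mol: on a next step of this class computed alike allow for 0.8 kcal/mol around the barrier at B3LYP/def2-SVP with the median added: so near the sum came to the barrier at B3LYP-D3(BJ)/def2-SVP in eight of ten or more of these steps. This step's own sum, 27.8 kcal/mol, misses its barrier at B3LYP-D3(BJ)/def2-SVP by 0.4 kcal/mol: within the allowance.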